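In `CC[C:3](=O)[CH2:5][C:7](=[O:1])[NH:6]C>>[O:1]=[C:7]=[CH2:5].CC[C:3](=O)[NH:6]C`, an ethyl group sits on the ketone carbon C3 and a methyl group on the amide nitrogen N6, and the methylene carbon C5 stands between the carbonyl carbons C3 and C7. Sorted by what happens to the bonds, this step stands with steps that start from one molecule, from two public data sets, recomputed alike, in which likewise a carbon-nitrogen bond forms, a carbon-carbon bond breaks, a carbon-nitrogen bond breaks and a carbon-carbon single bond becomes a double bond. For the class it counts which bonds change and which of them share an atom, nothing else in the molecule; no member has more than 10 non-hydrogen atoms.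

What kind of molecule is the reactant? It is one open-chain keto amide. Its backbone runs C3, C5, C7, N6, with O1 as the amide oxygen on C7 and one hydrogen on N6.

Which bonds change? C5-C3 breaks, which parts the methylene carbon from the ketone carbon. N6-C7 breaks, which parts the nitrogen from the amide carbon. N6-C3 forms, a new bond from that nitrogen to the ketone carbon.

What is new in the products? One molecule gives two. The first is ketene, `[CH2:5]=[C:7]=[O:1]`: C5-C7 rises to a double bond, and C7 now bears C5 and O1 alone. The second is the amide `CC[C:3](=O)[NH:6]C`, in which C3 now bears N6 in place of C5, and the former ketone carbon has become an amide carbon.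

Geometries from B3LYP-D3(BJ)/def2-SVP; on them electronic energies in the gas phase, barriers from the minimum at the reactant end of the path.

This step's barrier reads 61.2 kcal/mol at B3LYP/def2-SVP and 58.1 kcal/mol at B3LYP-D3(BJ)/def2-SVP, a move by -3.1 kcal/mol. Eight of ten of the 419 steps of its class computed alike show a move between -1.5 kcal/mol and +0.1 kcal/mol, with a median of -0.5 kcal/mol: this step lies under the lower end of that span. In the median the class hardly moves, by -0.5 kcal/mol: what matters is the allowance; for a next step of this class computed alike, add the class's median to its barrier at B3LYP/def2-SVP and allow 1.0 kcal/mol either way for the barrier at B3LYP-D3(BJ)/def2-SVP: in the class itself that held for eight of ten or more of the steps. With nothing added this step's barriers at B3LYP/def2-SVP and at B3LYP-D3(BJ)/def2-SVP lie 3.1 kcal/mol apart; once the median is added the distance is 2.6 kcal/mol (the sum: 60.7 kcal/mol): outside the allowance. This step is itself among the 419 steps counted.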